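Student: In `C=C[C:9](=[O:8])[C:2](C)(O)[O:3]C`, how does the methoxy group get from one carbon to its neighbour while an epoxide closes, and which bond moves when?

Tutor: Start with what is drawn. C9 is a ketone carbon: it carries the double bond to O8 and a vinyl group, and it is joined to C2. C2 carries a methyl group, a hydroxyl group and the methoxy oxygen O3. In the product `C=C[C:9]1([O:3]C)[O:8][C:2]1(C)O` the methoxy group stands on C9, and O8 bridges C9 and C2 in a three-membered ring. With labels the whole change is `C=C[C:9](=[O:8])[C:2](C)(O)[O:3]C>>C=C[C:9]1([O:3]C)[O:8][C:2]1(C)O`. Read bond by bond, C9-O3 forms, C2-O8 forms, and C2-O3 breaks. The carbonyl bond C9-O8 drops to a single bond. The four reacting atoms C9, O8, C2 and O3 make up a ring of four atoms at the transition state.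

What would one expect from the structures alone? A forecaster reasoned that O3 would attack the carbonyl carbon as a nucleophile and so become a three-coordinate, bridging oxygen. It reasoned that only then could O8 push onto C2 and expel O3. The forecaster therefore expected the new bond from O3 to C9 to come ahead of the cleavage at C2. It also expected the path to pass through the bridged arrangement and then close the epoxide, that is, to run in two stages over one transition state. The forecaster argued that a carbonyl pi bond would be traded for a small ring, and that charge would have to separate with nothing around to help. It concluded that the barrier should be large and the transition state late.

Now walk along the path. Two conventions come beforehand: bond orders are Wiberg bond orders in the IAO basis and charges are IAO charges. Also, the level is B3LYP-D3(BJ)/def2-SVP in the gas phase and the energies are given in electronic energy, unless something else is named; a barrier is counted from the minimum at the reactant end of the path.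

Look at O3 between its two carbons, and at the distance from O8 to C2. The calculation gives this situation: at 25% of the stretch of the path in which the bonds change the electronic energy at B3LYP-D3(BJ)/def2-SVP in the gas phase is 40.3 kcal/mol above the minimum at the reactant end of the path, with C9-O3 at 1.97 Å (bond order 0.23), C2-O8 at 2.33 Å (0.07), C2-O3 at 1.98 Å (0.48).

On the sequence at O3: the blind forecast that C9-O3 would change before C2-O3 along the path does not hold: along the path C9-O3 lags behind C2-O3. For the epoxide bond, along the path C9-O3 changes before C2-O8.

Where is the top of the path? According to the calculation, the transition state lies at 51% of the stretch of the path in which the bonds change. On its position: the blind forecast that the transition state would be late does not hold: judged by how far the bond changes have come, the transition state is central. On the shape of the path: the forecast that the path would run in two stages does not hold: the path runs in one stage.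

How high is that top? The calculation gives a 54.1 kcal/mol barrier in electronic energy above the minimum at the reactant end of the path at B3LYP-D3(BJ)/def2-SVP in the gas phase. A second level on the same geometries gives a 54.9 kcal/mol barrier in electronic energy above the minimum at the reactant end of the path at ωB97M-V/def2-TZVP//B3LYP-D3(BJ)/def2-SVP in the gas phase. On the height: the blind forecast of 46.0 kcal/mol for the barrier in electronic energy above the minimum at the reactant end of the path at B3LYP-D3(BJ)/def2-SVP in the gas phase came out 8.1 kcal/mol too low.

What remains is the end of the stretch, where the thing to look at is the ring of C9, O8 and C2 and the old link from C2 to O3. There the calculation finds that at 100% of the stretch of the path in which the bonds change the electronic energy at B3LYP-D3(BJ)/def2-SVP in the gas phase is 30.3 kcal/mol above the minimum at the reactant end of the path, with C9-O3 at 1.39 Å (bond order 0.96), C2-O8 at 1.53 Å (0.79), C2-O3 at 2.48 Å (0.04).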